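In `C[N:1](C)[CH2:8][NH:5][CH:9](C)C>>C[N:1](C)[CH:9](C)C.[NH:5]=[CH2:8]`, C9-N1 forms, C9-N5 breaks and C8-N1 breaks. The bonds that change in this step: a carbon-nitrogen bond forms, two carbon-nitrogen bonds break and a carbon-nitrogen single bond becomes a double bond; the members of its class, steps that start from one molecule, drawn from a public data set and recomputed here, share this pattern. The class takes in which changing bonds share an atom and leaves out all else in a structure; in size the members go up to 10 non-hydrogen atoms.

The reactant `C[CH:9](C)[NH:5][CH2:8][N:1](C)C` is one acyclic molecule with two nitrogen atoms, both joined to the methylene carbon C8. N1 is a tertiary nitrogen: besides C8 it bears two methyl groups. N5 is a secondary nitrogen: besides C8 it bears one hydrogen and C9. C9 is the methine carbon of an isopropyl group, with one hydrogen and two methyl groups beside its bond to N5. The reacting atoms lie along the chain N1, C8, N5, C9, and the new bond joins the two ends of that chain. C9 trades N5 for N1, and C8 keeps N5 alone of its two nitrogens. At the saddle point N1, C8, N5 and C9 form a ring of four atoms. Two molecules come out of the one: `C[CH:9](C)[N:1](C)C`, where N1 now bears the isopropyl group beside its two methyl groups, and `[CH2:8]=[NH:5]`, where C8-N5 rises to a double bond, with C8 bearing two hydrogens and N5 one.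

One level throughout, B3LYP-D3(BJ)/def2-SVP, gas phase, geometries and harmonic frequencies included; in this class one molecule passes through the saddle point; each barrier is taken from the minimum at the reactant end of the path. A barrier with zero-point energy is the electronic barrier plus the change in the energy that vibrations retain at absolute zero. This step's barrier: 83.1 kcal/mol in electronic energy, 80.2 kcal/mol with zero-point energy; the correction is -2.9 kcal/mol. 156 steps counted for the class: a median correction of -2.5 kcal/mol, four in five between -3.6 kcal/mol and -1.6 kcal/mol; this step's correction lies inside that range. An estimate for a further step of the class: its electronic barrier with 2.5 kcal/mol taken off, give or take 1.1 kcal/mol; at least four counted steps in five bear that out. The rule's answer for this step is 80.6 kcal/mol, the calculated barrier 80.2 kcal/mol; they part by 0.4 kcal/mol: inside the margin.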